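`c1cncc(/[N:8]=[CH:5]/[CH:7]=[CH:9]\[CH3:4])c1`

A pyridine ring sits on N8, and N8 is joined by a double bond to C5, which carries one hydrogen. The chain runs on from C5 through C7 to C9, with a double bond between C7 and C9. C9 bears the methyl carbon C4, and one of the hydrogens on C4 is named H4. The reaction as drawn is `c1cncc(/[N:8]=[CH:5]/[CH:7]=[CH:9]\[CH3:4])c1>>c1cncc([NH:8]/[CH:5]=[CH:7]\[CH:9]=[CH2:4])c1`. H4-C4 breaks and H4-N8 forms. C5-N8 drops to a single bond and so does C9-C7, while C7-C5 and C4-C9 each rise to a double bond.

The step drawn here, read from left to right, is a [1,5] sigmatropic shift of hydrogen from a methyl group, cis to the imine carbon and facing the lone pair of nitrogen, to the nitrogen of a 1-azadiene, giving a dienamine.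

What would one expect from these structures alone? The forecaster reasoned that the nitrogen end should make this shift easier than an all-carbon one. It also expected a cost from a methyl group having to rotate first. The forecaster judged the imine the more stable form, so it expected the step to run uphill and the transition state to be late. The forecaster thought H4-C4 the weaker bond and expected it to change before H4-N8. The forecaster argued that the hydrogen transfer and the shift of the double bonds belonged to one cyclic motion, so the path should run in one stage.

Now to the calculation. Unless the sentence names something else, read every energy as electronic energy at B3LYP-D3(BJ)/def2-SVP in the gas phase and every barrier as measured from the minimum at the reactant end of the path. By bond order is meant the Wiberg bond order in the IAO basis.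

Take the two bonds at H4, H4-C4 and H4-N8: the point at 5% of the stretch of the path in which the bonds change has an electronic energy at B3LYP-D3(BJ)/def2-SVP in the gas phase of 9.5 kcal/mol above the minimum at the reactant end of the path, with 1.89 Å for H4-N8 (bond order 0.06), 1.10 Å for H4-C4 (0.88).

Where on the path does the transition state lie? The transition state lies at 43% of the stretch of the path in which the bonds change. For the balance of the two bonds there, the blind forecast that the transition state would be late does not hold: at the transition state the two forming and breaking bonds stand, on average, at 51% of their change in bond order; under 40% counts as early and over 60% as late, so it is central; the per cent of the stretch measures something else, the place on the way.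

Do H4-C4 and H4-N8 change together or one after the other? At the transition state, H4-C4 and H4-N8 are about equally far along. H4-C4 reaches half of its change at 42% of the stretch of the path in which the bonds change, and H4-N8 reaches half of its change at 44% of that stretch. The blind forecast that H4-C4 would change before H4-N8 along the path stays open: the calculation does not settle it.

How high is the transition state? The calculation gives a 29.4 kcal/mol barrier at ωB97M-V/def2-TZVP//B3LYP-D3(BJ)/def2-SVP in the gas phase, in electronic energy, above the minimum at the reactant end of the path. Beside it stands a 25.2 kcal/mol barrier at B3LYP-D3(BJ)/def2-SVP in the gas phase, in electronic energy, above the minimum at the reactant end of the path. The blind forecast of 32.0 kcal/mol for the barrier in electronic energy above the minimum at the reactant end of the path at B3LYP-D3(BJ)/def2-SVP in the gas phase was 6.8 kcal/mol too high.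

What do H4-N8 and H4-C4 look like beyond the transition state? The point at 52% of the stretch of the path in which the bonds change has an electronic energy at B3LYP-D3(BJ)/def2-SVP in the gas phase of 22.3 kcal/mol above the minimum at the reactant end of the path, with 1.19 Å for H4-N8 (bond order 0.60), 1.53 Å for H4-C4 (0.27). At 52% of that stretch the path is not yet at its end: the energy there lies 21.4 kcal/mol above the minimum at the product end of the path. The step has a reaction energy of 0.9 kcal/mol at B3LYP-D3(BJ)/def2-SVP in the gas phase, in electronic energy, between the minima at the two ends of the path.

What shape has the path as a whole? The blind forecast that the path would run in one stage holds: the path has a single stage.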